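`[CH:3]#[N+:9][NH-:2].CCN(C)[C:4]#[N:8]>>CCN(C)[c:4]1[nH:2][n:9][cH:3][n:8]1`

`[CH:3]#[N+:9][NH-:2].CN(c1ccccc1)[C:4]#[N:8]>>CN(c1ccccc1)[c:4]1[nH:2][n:9][cH:3][n:8]1`

The two reactions shown share their class: either one, taken from left to right as drawn, is a 1,3-dipolar cycloaddition of a nitrile imine to a cyano group.

In the ethyl member and the phenyl member alike, the left-hand side holds `[CH:3]#[N+:9][NH-:2]`, a chain of the three atoms C3, N9 and N2, with a triple bond C3-N9, a positive formal charge on N9 and a negative one on N2. The other molecule on the left of each carries a cyano group, C4 triple-bonded to N8, on an amino nitrogen that also bears a methyl group. The right-hand side of each member is one molecule with a five-membered ring of three nitrogens and two carbons. Around that ring the atoms run C4, N2, N9, C3, N8 and back to C4. Two new bonds stand on the right-hand side that the left-hand side lacks: C3-N8 and N2-C4. The triple bonds C3-N9 and N8-C4 are gone, and each of these atom pairs remains joined as a ring bond. The formal charges on N9 and N2 are gone as well. The one changed group is the remaining substituent on the amino nitrogen: ethyl in the ethyl member, phenyl in the phenyl member. On the left-hand side that nitrogen is bonded to C4, so the group sits one atom removed from C4, on no atom whose bonds change but on a neighbour of one. On the right-hand side the same nitrogen is attached to the ring at C4, and the group stands at that same remove.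

Both reaction energies are defined alike: the difference between the separate, relaxed molecules of the two sides, with the left-hand side subtracted; two reaction energies within 1.0 kcal/mol of each other are too close to call; otherwise the more negative one is named as the lower; reactants and products keep the structures optimised at B3LYP-D3(BJ)/def2-SVP, at whichever level their energy is computed; what is compared throughout is the electronic reaction energy in the gas phase. At B3LYP-D3(BJ)/def2-SVP the ethyl member shows a reaction energy of -86.2 kcal/mol, the phenyl member one of -85.3 kcal/mol, 0.9 kcal/mol from each other: no lower member is named. For the reaction energy at ωB97M-V/def2-TZVP the calculation returns -88.4 kcal/mol for the ethyl member and -87.2 kcal/mol for the phenyl member; the difference comes to 1.2 kcal/mol, and the lower value belongs to the ethyl member. The difference, the phenyl member's reaction energy less the ethyl member's, is what a formal exchange would cost or give: the phenyl member's reaction forwards together with the ethyl member's backwards. The ethyl member's reaction energy shifts by -2.2 kcal/mol between B3LYP-D3(BJ)/def2-SVP and ωB97M-V/def2-TZVP; the phenyl member's shifts by -1.9 kcal/mol; with its sign, the difference is +0.9 kcal/mol before and +1.2 kcal/mol after the change, 0.3 kcal/mol apart. For 30 pairs from 34 reactions of the class, a pair's difference changes by a median of 0.6 kcal/mol, against 2.0 kcal/mol for a reaction energy alone, both as sizes; in eight pairs out of ten the change is 1.1 kcal/mol or less; of 20 pairs with a lower member at B3LYP-D3(BJ)/def2-SVP, that member is still the lower at ωB97M-V/def2-TZVP in 20, the other one in none, and the call is too close in none; this pair was itself counted. In the case of one more pair from this class, the difference at B3LYP-D3(BJ)/def2-SVP serves as the estimate at ωB97M-V/def2-TZVP, to within 1.1 kcal/mol eight times out of ten; in 20 of the 20 ranked pairs the lower member stays the same; the 0.6 kcal/mol of a difference compares with 2.0 kcal/mol for a reaction energy on its own: at least double; what is measured is the change of level, not the error of either level. In this pair the difference changes by 0.3 kcal/mol, within the rule's 1.1 kcal/mol; the call is too close at B3LYP-D3(BJ)/def2-SVP; at ωB97M-V/def2-TZVP the lower reaction energy belongs to the ethyl member.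

How often such an estimate holds was counted on some computed cases of the class; for further cases it may hold less often.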